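Note to self, for rereading later. The forecaster had the structures, the bonds that change, the level, the medium and the question. What it lacked was any number from the calculation. The reaction as drawn: `N#CC[C:3]#[N+:6][S-:4].COC(=O)[C:9](SC)=[CH2:7]>>COC(=O)[C@@:9]1(SC)[C:3](CC#N)=[N:6][S:4][CH2:7]1`.

The step drawn here, read from left to right, is a 1,3-dipolar cycloaddition of a nitrile sulfide to an alkene. Partner A is `N#CC[C:3]#[N+:6][S-:4]`, which bears C3, S4 and N6, and partner B is `[CH2:7]=[C:9](SC)C(=O)OC`, which bears C7 and C9.

Reading the drawing first. In partner A, C3 carries the cyanomethyl group and N6 stands between C3 and S4. In partner B, C9 carries the ester group and the methylthio group, and C7 is the methylene end. C3-C9 and S4-C7 form. C9-C7 drops to a single bond, and C3-N6 is drawn triple on the left and double on the right. The drawn product holds a five-membered ring.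

Now the forecaster's route from there. The forecaster reasoned that the step makes bonds and breaks none. It concluded that the step should be strongly exothermic. By that reasoning the transition state should sit early, with both new bonds still long. The forecaster argued that sulfur bonds are long by nature and that sulfur engages from far away. That should keep S4-C7 long at the transition state. The forecaster reasoned that the ester and methylthio groups on C9 would stretch C3-C9 somewhat. The forecaster judged that the polarized alkene would ease the barrier, and that the load of groups at C9 would keep it from being very low. It guessed one value for the barrier and one for each of the two distances, and it guessed an early transition state.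

Now the calculation. The path runs in one stage.

Distances come next. Across the carbon-carbon contact the optimised structure has C3-C9 at 2.32 Å at the transition state. The forecast of 2.25 Å for C3-C9 came out 0.07 Å too short, which counts as a hit. On the sulfur side the geometry shows S4-C7 at 2.54 Å. The forecast of 2.55 Å for S4-C7 came out 0.01 Å too long, which counts as a hit. As a yardstick, take C3-C9 at 1.54 Å at the product end of the path and S4-C7 at 1.85 Å.

Then the energies, and the convention goes down here once. Unless something else is named, an energy here is an electronic energy at ωB97X-D/def2-TZVP on geometries from B3LYP-D3(BJ)/def2-SVP in the gas phase, and a barrier is counted from the separated molecules. Over the whole step the calculation gives a reaction energy of -52.1 kcal/mol in electronic energy between the separate, relaxed molecules of the two sides at ωB97X-D/def2-TZVP//B3LYP-D3(BJ)/def2-SVP in the gas phase. What does it cost to bend the partners into shape? The electronic distortion energy of partner B at B3LYP-D3(BJ)/def2-SVP in the gas phase, 6.4 kcal/mol, is smaller than that of partner A, 14.2 kcal/mol. Between the bent partners the calculation finds an electronic interaction energy of -27.5 kcal/mol between the two distorted partners at the transition state at B3LYP-D3(BJ)/def2-SVP in the gas phase. On the frontier orbitals, the gap from the HOMO of partner A to the LUMO of partner B at B3LYP-D3(BJ)/def2-SVP, 4.8 eV, and the gap from the HOMO of partner B to the LUMO of partner A at B3LYP-D3(BJ)/def2-SVP, 4.9 eV, are about the same.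

How high is the pass? The path has a barrier in electronic energy above the complex of the two partners at ωB97X-D/def2-TZVP//B3LYP-D3(BJ)/def2-SVP in the gas phase that comes to 12.3 kcal/mol. Beside it stands a barrier in electronic energy above the separated molecules at ωB97X-D/def2-TZVP//B3LYP-D3(BJ)/def2-SVP in the gas phase that comes to 1.8 kcal/mol. The blind forecast of 14.0 kcal/mol for the barrier in electronic energy above the separated molecules at ωB97X-D/def2-TZVP//B3LYP-D3(BJ)/def2-SVP in the gas phase came out 12.2 kcal/mol too high.

One question remains: how far have the bonds come? By bond order is meant the Wiberg bond order in the IAO basis, by charge the IAO charge, at B3LYP-D3(BJ)/def2-SVP. The forming pair shows C3-C9 with a bond order of 0.23 at the transition state and S4-C7 with a bond order of 0.36. The older bonds stand with C3-N6 with a bond order of 2.21 and C9-C7 with a bond order of 1.53. As progress, C3-C9 has covered 24% of the way to its product bond order, and S4-C7 has covered 35% of the way to its product bond order. On average the two forming bonds stand at 30% of their change in bond order. The blind forecast that the transition state would be early holds: this is an early transition state.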